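Start with the groups that sit on the reacting atoms in the reaction as drawn: `O=C(C(F)(F)F)[C:5]#[N+:4][S-:3].c1coc([C:7]#[N:9])n1>>O=C(C(F)(F)F)[c:5]1[n:4][s:3][c:7](-c2ncco2)[n:9]1`. The step drawn here, read from left to right, is a 1,3-dipolar cycloaddition of a nitrile sulfide to a nitrile. In the nitrile sulfide, C5 carries a trifluoroacetyl group: a carbonyl carbon sits directly on C5, and that carbonyl carbon bears the trifluoromethyl group. C5 is joined by a triple bond to N4, which carries a formal plus charge. N4 is bonded to S3, the end atom of the chain, which carries a formal minus charge. The second molecule is an oxazole with a cyano group. The oxazole is a five-membered ring, and C7, the cyano carbon, sits on the ring carbon between the ring oxygen and the ring nitrogen. N9 is the end nitrogen of the cyano group. Two bonds form in this step. C5-N9 forms between the carbon of the nitrile sulfide and the cyano nitrogen, and S3-C7 forms between the sulfur and the cyano carbon. Each end of the chain of C5, N4 and S3 is thus tied to one end of the cyano group. C5-N4 and N9-C7 are the two triple bonds of the drawn reactants, and in the product each is a bond of the new ring. That new ring is a five-membered thiadiazole made of C5, N4, S3, C7 and N9. In it, C5 bears the trifluoroacetyl group and C7 bears the oxazole. Geometries from B3LYP-D3(BJ)/def2-SVP; on them electronic energies in the gas phase, barriers from the separated molecules. The barrier of this step: 7.4 kcal/mol at M06-2X/def2-TZVP; 5.6 kcal/mol at ωB97M-V/def2-TZVP; the move, -1.8 kcal/mol. In its class, 32 steps computed alike, the same change comes to -1.7 kcal/mol in the median and to between -1.9 kcal/mol and -1.0 kcal/mol in eight of ten: this step lies inside that span. A next step of this class computed alike: its barrier at M06-2X/def2-TZVP plus the class's median, give or take 0.7 kcal/mol, is what to expect at ωB97M-V/def2-TZVP: it held in eight of ten or more of these steps. For this step too the sum came within the allowance: 5.7 kcal/mol, 0.1 kcal/mol from its barrier at ωB97M-V/def2-TZVP; without the median added the miss is 1.8 kcal/mol; this step is one of the 32 steps counted.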